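`C[Si:1](C)(C)[CH2:3][C:7](Cc1ncco1)=[O:2]`

Start with the silicon, since that is the group on the move. Si1 carries three methyl groups and sits on C3, a methylene carbon. C3 is joined to C7, the carbonyl carbon of a ketone, and O2 is the carbonyl oxygen on C7. Between Si1 and O2 stand C3 and C7. The other side of C7 carries a second methylene carbon, and that one leads to an oxazole, a five-membered ring holding one nitrogen and one oxygen. It is attached through the ring carbon between those two atoms. The ring and its methylene link come through the same on both sides of the arrow, and so do the three methyl groups on Si1.

Drawn out, the reaction is `C[Si:1](C)(C)[CH2:3][C:7](Cc1ncco1)=[O:2]>>C[Si:1](C)(C)[O:2][C:7](Cc1ncco1)=[CH2:3]`.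

The step drawn here, read from left to right, is a 1,3-shift of a silyl group from carbon to oxygen.

Reading the two sides against each other, Si1-O2 forms and Si1-C3 breaks. C3-C7 rises to a double bond, and C7-O2 drops to a single bond. C7 is the hub of the change: it holds O2, C3 and the ring-side methylene on both sides. The ketone on the left has become a silyl enol ether on the right, with a methylene end at C3.

As for the energies, barriers are counted from the minimum at the reactant end of the path; unless something else is named they are given in electronic energy, in the gas phase, at B3LYP-D3(BJ)/def2-SVP. As for the bonds, the bond orders are of Wiberg's kind, in the IAO basis and the charges are IAO charges.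

The atoms to watch are Si1, with C3 on one side and O2 on the other. 3% into the stretch of the path in which the bonds change, the electronic energy at B3LYP-D3(BJ)/def2-SVP in the gas phase stands at 16.3 kcal/mol above the minimum at the reactant end of the path; Si1-O2 is 2.46 Å long (bond order 0.08), Si1-C3 is 1.96 Å long (0.76).

The path runs in one stage.

Where does the transition state lie? The transition state comes at 50% of the stretch of the path in which the bonds change.

Anyone planning to carry a silyl group across like this wants the height of that point next. How high is it? The calculation has a 36.0 kcal/mol barrier in electronic energy above the minimum at the reactant end of the path at B3LYP-D3(BJ)/def2-SVP in the gas phase for this step. Right beside it stands a 31.9 kcal/mol barrier in electronic energy above the minimum at the reactant end of the path at ωB97M-V/def2-TZVP//B3LYP-D3(BJ)/def2-SVP in the gas phase.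

How far have the two drawn bonds changed at the transition state? The two forming and breaking bonds have made 53% of their change in bond order at the transition state, on average: by that measure (under 40% early, over 60% late) it is central; where it lies on the way, in per cent of the stretch, is another measure.

What do Si1-O2 and Si1-C3 look like at that point? 50% into the stretch of the path in which the bonds change, the electronic energy at B3LYP-D3(BJ)/def2-SVP in the gas phase stands at 36.0 kcal/mol above the minimum at the reactant end of the path; Si1-O2 is 2.02 Å long (bond order 0.37), Si1-C3 is 2.31 Å long (0.34).

Stay with Si1, O2 and C3 once more. 98% into that stretch the energy stands at 14.1 kcal/mol; Si1-O2 is 1.77 Å long (bond order 0.67), Si1-C3 is 2.81 Å long (0.02).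

At 98% of that stretch the path is not yet at its end: the energy there lies 21.5 kcal/mol above the minimum at the product end of the path. The calculation gives the step a reaction energy in electronic energy between the minima at the two ends of the path at B3LYP-D3(BJ)/def2-SVP in the gas phase that comes to -7.4 kcal/mol.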